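What does it take to carry one hydrogen across this molecule, and where does that hydrogen stand at the saddle point?

The step as drawn is `C[C:4]([CH3:8])=[C:10](C)[CH-:6][N+:3]#[C:9]c1ccco1>>C[C:4](=[CH2:8])/[C:10](C)=[CH:6]\[N:3]=[CH:9]\c1ccco1`. As drawn, from left to right, this step is a [1,6] shift of hydrogen from a methyl group, cis to the dipole on the far carbon of the vinyl group, to the nitrile carbon of a C-vinyl nitrile ylide, giving a 2-azatriene.

Start with the connections. C8 is a methyl carbon on C4, and C4 bears a second methyl group. C4 is double-bonded to C10, which holds a further methyl group and C6. C6 carries the formal negative charge and is bonded to N3, the formally positive nitrogen. N3 is triple-bonded to C9, and C9 holds the furan ring. In the drawn product the former H8 sits on C9, so H8-C9 forms and H8-C8 breaks. The drawing also has C8-C4 rising to a double bond, C10-C6 rising to a double bond, C4-C10 dropping to a single bond and N3-C9 dropping to a double bond.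

A sceptic wants the end points of the moving hydrogen on record: the calculation has H8-C8 at 1.11 Å at the reactant end of the path and H8-C9 at 1.10 Å at the product end of the path. And between them? The saddle point, with a single imaginary frequency of 1029i cm-1, has lengths of 1.44 Å for H8-C9 and 1.29 Å for H8-C8 at the transition state.

Lengths alone leave open how much bonding has changed. The bond orders are of Wiberg's kind, in the IAO basis and the charges are IAO charges, at B3LYP-D3(BJ)/def2-SVP. How far has each bond come? H8-C9 has made 41% of its change in bond order at the transition state, and H8-C8 has made 42% of its change in bond order. Does either bond run ahead of the other? At the transition state, H8-C8 and H8-C9 are about equally far along. What of the carbon chain that has to reorganise? Its bonds stand at a bond order of 1.24 for C8-C4 at the transition state, a bond order of 1.27 for C10-C6 and a bond order of 1.49 for C4-C10. Does the hydrogen change its charge in transit? It holds 0.13 e on H8 at the reactant end of the path and 0.13 e on H8 at the transition state.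

Where on the path does this point lie, and is there any intermediate stop? The transition state is central, and the path runs in one stage.

Only the energies remain to be established. The setting, unless another is named: free energy (low modes after Grimme, 1 M), ωB97M-V/def2-TZVP//B3LYP-D3(BJ)/def2-SVP, the gas phase, with a barrier measured from the minimum at the reactant end of the path. How high is the climb? The calculation finds a barrier that comes to 12.3 kcal/mol above the minimum at the reactant end of the path, in free energy (low modes after Grimme, 1 M) at ωB97M-V/def2-TZVP//B3LYP-D3(BJ)/def2-SVP in the gas phase. And where does the step end? It closes with a reaction energy of -23.6 kcal/mol between the minima at the two ends of the path, in free energy (low modes after Grimme, 1 M) at ωB97M-V/def2-TZVP//B3LYP-D3(BJ)/def2-SVP in the gas phase.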